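Two reactions stand side by side: `CO[B:3](OC)[C@@H:6]1[CH:2]=[CH:1][CH:5]=[C:8]1CC#N>>CO[B:3](OC)[C:8]1(CC#N)[CH:6]=[CH:2][CH:1]=[CH:5]1` and `CO[B:3](OC)[C@H:6]1[CH:2]=[CH:1][CH:5]=[C:8]1c1ccncc1>>CO[B:3](OC)[C:8]1(c2ccncc2)[CH:6]=[CH:2][CH:1]=[CH:5]1`. One class holds both reactions shown: taken from left to right as drawn, either one is a [1,5]-sigmatropic shift of a boryl group around a cyclopentadiene ring.

Both reactions share one frame: a five-membered carbon ring, read round as C6, C2, C1, C5 and C8, and a boron atom B3 with two methoxy groups. On both sides of each reaction, C6, C2, C1 and C5 each bear one hydrogen, and C8 bears none.

On the left-hand side of the cyanomethyl member and of the 4-pyridyl member alike, B3 is bonded to C6, the one saturated ring carbon, and C8 is a doubly bonded ring carbon. On the right-hand side of each, B3 is bonded to C8, now the saturated ring carbon, and C6 is doubly bonded. In both members B3-C8 forms and B3-C6 breaks. Within the ring, C6-C2 rises to a double bond and C5-C1 rises to a double bond, while C8-C5 drops to a single bond and C1-C2 drops to a single bond.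

The one group that differs stands on C8. In the cyanomethyl member it is a methylene carbon bearing a cyano group; in the 4-pyridyl member it is a six-membered ring with one nitrogen, joined through the carbon opposite that nitrogen. On the left-hand side this group is attached to the ring neighbour of the boron-bearing C6, and on the right-hand side to the boron-bearing carbon itself, so on both sides it stands on an atom whose bonds change.

The same structures, those optimised in the gas phase, are used in both media; what is compared throughout is the electronic reaction energy at B3LYP-D3(BJ)/def2-SVP; one definition serves both members: right-hand side less left-hand side, taken between the reactant and the product, each at its lowest located minimum; which member has the lower, that is the more negative, reaction energy is said only for differences above 1.0 kcal/mol. The reaction energies in the gas phase are 4.2 kcal/mol (the cyanomethyl member) and 11.2 kcal/mol (the 4-pyridyl member); the two differ by 7.0 kcal/mol, with the cyanomethyl member the lower. Taken in a conductor-like polarizable continuum model of acetonitrile, the reaction energy is 4.3 kcal/mol in the cyanomethyl member's case and 10.6 kcal/mol in the 4-pyridyl member's: the cyanomethyl member is lower in reaction energy by 6.3 kcal/mol. The difference, the 4-pyridyl member's reaction energy less the cyanomethyl member's, is itself a reaction energy: that of a formal exchange, the 4-pyridyl member's reaction run forwards and the cyanomethyl member's run backwards. The shifts from the gas phase to the conductor-like model of acetonitrile are +0.1 kcal/mol (the cyanomethyl member) and -0.6 kcal/mol (the 4-pyridyl member); the difference between the two changes by 0.7 kcal/mol, from +7.0 kcal/mol to +6.3 kcal/mol. In this class, where 65 pairs of 50 reactions are counted, signs aside, the median is 0.2 kcal/mol for a reaction energy's shift and 0.3 kcal/mol for a difference's change, and 0.9 kcal/mol bounds the change in eight pairs out of ten; a lower member can be named in the gas phase in 47 pairs: in the conductor-like model of acetonitrile the same member is lower in 46, the other in none, and the call is too close in 1; this pair is part of that count. If a further pair from the class is to be judged, the difference in the conductor-like model of acetonitrile can be put equal to the one in the gas phase, a rule that is off by 0.9 kcal/mol or less eight times out of ten; in 46 of the 47 ranked pairs the lower member stays the same; for a single reaction energy the median shift, 0.2 kcal/mol, is not above the 0.3 kcal/mol by which a difference changes; the 0.9 kcal/mol reflects how the differences scatter, not how accurate the continuum model is. This pair: a change of 0.7 kcal/mol in the difference, within the 0.9 kcal/mol that covers eight pairs in ten; the cyanomethyl member stays the lower member, in the gas phase and in the conductor-like model of acetonitrile.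

How often such an estimate holds was counted on some computed cases of the class; for further cases it may hold less often.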